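Start with what sits on the reacting atoms in `[CH:8]#[N+:3][O-:1].N#CC/[N:5]=[CH:6]/c1ccccc1>>N#CC[N:5]1[CH:8]=[N:3][O:1][C@H:6]1c1ccccc1`. On the left, C8 carries a hydrogen and nothing else. It is triple-bonded to N3, which bears the positive charge and holds O1, which bears the negative charge. In the other molecule, N5 and C6 share a double bond. N5 carries a methylene group with a cyano group on it, and C6 carries a phenyl group and a hydrogen. Two bonds form, C8-N5 and O1-C6, while C8-N3 drops to a double bond and N5-C6 drops to a single bond. The product has a five-membered ring.

As drawn, from left to right, this step is a 1,3-dipolar cycloaddition of a nitrile oxide to an imine.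

When a synthetic chemist is handed a barrier for this step, the practical questions are plain. How high is the climb? Does the figure stay put when the kind of energy changes? Does it stay put when the same geometries go to another method?

For the starting figure, here the level is ωB97M-V/def2-TZVP//B3LYP-D3(BJ)/def2-SVP in the gas phase, energies are told in electronic energy and a barrier is measured from the separated molecules, save where something else is named. The calculation gives a barrier of 12.1 kcal/mol above the separated molecules, in electronic energy at ωB97M-V/def2-TZVP//B3LYP-D3(BJ)/def2-SVP in the gas phase.

Now go through the kinds of energy, one at a time. Zero-point energy is the vibrational energy that a molecule keeps even at absolute zero. With that term included, the saddle point stands at a barrier of 13.4 kcal/mol above the separated molecules, in electronic energy with zero-point energy at ωB97M-V/def2-TZVP//B3LYP-D3(BJ)/def2-SVP in the gas phase. Enthalpy comes next, with a barrier of 12.5 kcal/mol above the separated molecules, in enthalpy at ωB97M-V/def2-TZVP//B3LYP-D3(BJ)/def2-SVP in the gas phase. Then comes free energy, where the step has a barrier of 24.6 kcal/mol above the separated molecules, in free energy (harmonic, 1 atm) at ωB97M-V/def2-TZVP//B3LYP-D3(BJ)/def2-SVP in the gas phase. The treatment of the low modes is the next choice, and it gives a barrier of 25.1 kcal/mol above the separated molecules, in free energy (low modes after Grimme, 1 atm) at ωB97M-V/def2-TZVP//B3LYP-D3(BJ)/def2-SVP in the gas phase. The standard state is another choice, and the harmonic treatment now gives a barrier of 22.7 kcal/mol above the separated molecules, in free energy (harmonic, 1 M) at ωB97M-V/def2-TZVP//B3LYP-D3(BJ)/def2-SVP in the gas phase. The low-mode treatment on that standard state gives a barrier of 23.2 kcal/mol above the separated molecules, in free energy (low modes after Grimme, 1 M) at ωB97M-V/def2-TZVP//B3LYP-D3(BJ)/def2-SVP in the gas phase.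

Now leave the structures alone and swap the method. With the saddle point and the minima on both sides kept as optimised at B3LYP-D3(BJ)/def2-SVP, the barrier in electronic energy above the separated molecules in the gas phase comes to 7.9 kcal/mol at B3LYP-D3(BJ)/def2-SVP, 13.6 kcal/mol at B3LYP/6-31G(d), 14.2 kcal/mol at M06-2X/def2-TZVP, 8.2 kcal/mol at PBE0-D3(BJ)/def2-SVP and 12.1 kcal/mol at ωB97M-V/def2-TZVP. Taking these in turn, in electronic energy in the gas phase, the change from B3LYP-D3(BJ)/def2-SVP to B3LYP/6-31G(d)//B3LYP-D3(BJ)/def2-SVP raises the barrier, counted from the separated molecules, by 5.7 kcal/mol. On the same footing, in electronic energy in the gas phase, the change from B3LYP-D3(BJ)/def2-SVP to M06-2X/def2-TZVP//B3LYP-D3(BJ)/def2-SVP raises the barrier, counted from the separated molecules, by 6.3 kcal/mol. The remaining comparison is this: in electronic energy in the gas phase, the change from B3LYP-D3(BJ)/def2-SVP to PBE0-D3(BJ)/def2-SVP//B3LYP-D3(BJ)/def2-SVP moves the barrier, counted from the separated molecules, by 0.3 kcal/mol: the two values count as about the same.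

Last comes where the step leads. The path shows a reaction energy that comes to -26.1 kcal/mol between the minima at the two ends of the path, in electronic energy at B3LYP-D3(BJ)/def2-SVP in the gas phase. The step ends with a reaction energy that comes to -33.7 kcal/mol between the minima at the two ends of the path, in electronic energy at ωB97M-V/def2-TZVP//B3LYP-D3(BJ)/def2-SVP in the gas phase.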